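What could the forecaster see? It had the structures and the bonds that change, and it had no number of any calculation. The reaction as drawn is `[CH:7](=[C:9](/[O:8][CH2:5][CH:6]=[CH2:4])[C@@H]1CC[C@@H]2C(C)([C@H]1C2)C)/COc1nc2n([C@H]3[C@@H](O)[C@@H](O)[C@H](CO)O3)cnc2c(n1)N>>n1c(OC[C@@H:7]([CH2:4][CH:6]=[CH2:5])[C:9](=[O:8])[C@H]2[C@@H]3C[C@H](CC2)C3(C)C)nc(c2c1n([C@H]1[C@@H](O)[C@H]([C@H](CO)O1)O)cn2)N`. The drawing shows a Claisen rearrangement of an allyl enol ether.

In the reactant O8 joins C9 to the allyl group through C5, C9 is doubly bonded to C7, and C6 is doubly bonded to C4. C9 bears the bicyclic alkyl group, and C7 bears a methylene group whose oxygen links it to the purine with its sugar. C4-C7 forms and C5-O8 breaks. O8-C9 becomes a double bond and C9-C7 becomes a single bond, which gives the ketone of the product. C6-C5 turns into a double bond and C4-C6 turns into a single bond.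

Three things have to be known: how high the barrier is, how long C5-O8 is at the transition state, and how long C4-C7 is there.

The forecaster pictured one concerted step in the gas phase, with no charged intermediate. The forecaster expected bond breaking to run ahead of bond making at the transition state. It reasoned that the weak allylic carbon-oxygen bond should give way ahead of the new bond, so C5-O8 should be strongly stretched. The forecaster expected C4-C7 to be long. The forecaster thought the group on C7 mildly electron-withdrawing by induction. That group should add some cost at the forming bond and should keep C4-C7 slightly long, with little change in energy. The forecaster judged the bicyclic alkyl group on C9 a mild donor. That donor should stabilise the developing carbonyl carbon and should push the transition state slightly towards carbon-oxygen cleavage. The forecaster reasoned that the barrier should lie a little under that of the unsubstituted parent because of that donor. The remote sugar and purine portion should matter only incidentally.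

What supplies the numbers that can test all this? The source of energies and geometries is OrbMol v2, a neural network potential. Gas-phase electronic energy is meant, measured from the minimum at the start of the path.

How high is the step? It faces a 26.1 kcal/mol barrier. The blind guess of 27.0 kcal/mol for the barrier lay 0.9 kcal/mol too high. The step comes with a reaction energy of -25.0 kcal/mol between the two end minima. A single starting conformer underlies the barrier.

What do the bonds look like at the top? GFN2-xTB provided the bond orders, of Wiberg's kind. The part that becomes the ketone has an O8-C9 bond order of 1.36 in the transition state and a C9-C7 bond order of 1.46. The part that becomes the new alkene has a C6-C5 bond order of 1.37 and a C4-C6 bond order of 1.56.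

Now the breaking bond. The reactant shows C5-O8 measuring 1.43 Å at the path's start. The calculation then has a C5-O8 bond order of 0.45 in the transition structure and C5-O8 at 1.90 Å at the transition state. The forecast of 1.95 Å for C5-O8 proved 0.05 Å too long.

That leaves the new bond. The product shows C4-C7 at 1.54 Å at the end of the path. The optimised saddle structure has a C4-C7 bond order of 0.31 at the saddle and C4-C7 at 2.27 Å in the transition state. The forecast of 2.28 Å for C4-C7 lay 0.01 Å too long. The potential was trained to match ωB97M-V with def2-TZVPD. To match DFT on similar steps, the energy of the saddle point was lowered by three tenths of a kcal/mol.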